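In `S1(CCN2N(C(=O)C(C2=O)c2c(C)cc(C)cc2C)[CH2:4]C1)(=O)=O.O=C1c2c(cccc2)C(=O)[N:6]1[O:7]>>O=C1N2CCS(C[CH:4]N2C(=O)[C@@H]1c1c(C)cc(cc1C)C)(=O)=O.c1c2C(=O)[N:6](C(c2ccc1)=O)[OH:7]`, C4 is a methylene carbon of the substrate. It is bonded to a nitrogen that carries a carbonyl group and a second nitrogen, and to another methylene carbon that carries the sulfonyl group. O7 is the oxygen of the phthalimide oxyl, drawn with the unpaired electron and bonded to N6, and N6 carries two carbonyl groups. Elsewhere in the substrate, a five-membered ring with two carbonyl groups shares its two nitrogens with a seven-membered ring that holds the sulfonyl group.

Which bonds have to change? C4-H4 breaks and H4-O7 forms. In the products, C4 carries the unpaired electron and O7 is bonded to the former H4.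

The drawing shows a hydrogen atom transfer to the phthalimide N-oxyl radical.

How long are these two bonds at the saddle point? The optimised structure shows H4-O7 at 1.15 Å and C4-H4 at 1.40 Å in the transition structure.

What do the same bonds measure on either side of it? The substrate has C4-H4 measuring 1.09 Å in the path's first minimum, and the phthalimide product has H4-O7 measuring 0.99 Å at the path's product end.

What of N6-O7, the bond beside the oxygen that receives H4? The calculation shows N6-O7 at 1.25 Å at the reactant end, N6-O7 measuring 1.32 Å in the transition structure and N6-O7 measuring 1.36 Å at the path's end.

What is the barrier, and where does the step finish? For the energies, the zero is the two partners' complex, with gas-phase free energy (Grimme's treatment of low modes, 1 atm and 298 K). Both energies and geometries were obtained with the neural network potential OrbMol v2. The potential approximates ωB97M-V/def2-TZVPD. The electronic energies were corrected by a small network trained on like steps at the potential's target DFT level.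

For this hydrogen transfer, the calculation yields a 25.5 kcal/mol barrier. The barrier is counted from one arrangement and conformer of the partners, and a lower one may exist.

For the step as a whole, the computed balance is an energy change of 6.9 kcal/mol between the minima at either end, the products staying together as one complex. The drawing leaves out a hydrogen bond from the former H4 to a carbonyl oxygen (three bonds from C4), present at the end. The correction enters the electronic energy only, and the thermal terms are the potential's own.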